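I read the groups off the drawing: `CC(C)/[CH:6]=[S+:8]/[O-:7].C[C:5]#[C:3]c1ccoc1>>CC(C)[C@H:6]1[S:8][O:7][C:3](c2ccoc2)=[C:5]1C`. C6 carries an isopropyl group and one hydrogen. S8 stands next to C6, and O7 sits on S8. On the other molecule, C5 carries a methyl group and C3 carries a furan ring. The product is a five-membered ring that runs C6, S8, O7, C3, C5. Two bonds form: C6-C5 and O7-C3. C6-S8 drops to a single bond. C5-C3 is drawn triple on the left and double on the right.

As drawn, from left to right, this step is a 1,3-dipolar cycloaddition of a sulfine (a thiocarbonyl oxide) to an alkyne.

What height comes with that? The forecaster reasoned that the sulfine would be a sluggish dipole. It expected the alkyne to be a poorer partner than an alkene. It expected the isopropyl group to add slightly to the barrier. The forecaster judged that the climb would be that of an ordinary uncatalysed thermal cycloaddition.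

And the overall energy change? The forecaster reasoned that two sigma bonds would replace two pi bonds. It thought one of these, the carbon-sulfur pi bond, would be weak. It expected the new ring double bond to gain conjugation with the furan ring. It also expected the sulfur-oxygen single bond in the ring to be weak. The forecaster concluded that the step would run downhill, though by less than the cycloadditions of nitrile oxides.

Now I need real energies. Energies are given in electronic energy at ωB97M-V/def2-TZVP//B3LYP-D3(BJ)/def2-SVP in the gas phase, unless something else is named, and a barrier is counted from the separated molecules.

I start from the bare saddle point. The calculation gives a 24.1 kcal/mol barrier in electronic energy above the separated molecules at ωB97M-V/def2-TZVP//B3LYP-D3(BJ)/def2-SVP in the gas phase. As to that height, the blind forecast of 19.0 kcal/mol for the barrier in electronic energy above the separated molecules at ωB97M-V/def2-TZVP//B3LYP-D3(BJ)/def2-SVP in the gas phase was 5.1 kcal/mol too low.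

I move through the kinds of energy, one at a time. Zero-point energy comes in, and I get a 25.2 kcal/mol barrier in electronic energy with zero-point energy above the separated molecules at ωB97M-V/def2-TZVP//B3LYP-D3(BJ)/def2-SVP in the gas phase.

The enthalpy of activation is the heat content of the saddle point minus that of the separated molecules, with vibrational and thermal terms and the pressure-volume term included.

I write down a 24.6 kcal/mol barrier in enthalpy above the separated molecules at ωB97M-V/def2-TZVP//B3LYP-D3(BJ)/def2-SVP in the gas phase.

Free energy comes after that, and its harmonic form brings me to a 39.3 kcal/mol barrier in free energy (harmonic, 1 atm) above the separated molecules at ωB97M-V/def2-TZVP//B3LYP-D3(BJ)/def2-SVP in the gas phase. I change the treatment of the low modes, and I have a 39.7 kcal/mol barrier in free energy (low modes after Grimme, 1 atm) above the separated molecules at ωB97M-V/def2-TZVP//B3LYP-D3(BJ)/def2-SVP in the gas phase.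

Now I change the standard state. The harmonic form stands at a 37.4 kcal/mol barrier in free energy (harmonic, 1 M) above the separated molecules at ωB97M-V/def2-TZVP//B3LYP-D3(BJ)/def2-SVP in the gas phase. The other treatment stands at a 37.8 kcal/mol barrier in free energy (low modes after Grimme, 1 M) above the separated molecules at ωB97M-V/def2-TZVP//B3LYP-D3(BJ)/def2-SVP in the gas phase.

Next I keep the structures and change the method. On the geometries optimised at B3LYP-D3(BJ)/def2-SVP, the saddle point's and those of the minima on both sides, the barrier in electronic energy above the separated molecules in the gas phase comes to 13.5 kcal/mol at B3LYP-D3(BJ)/def2-SVP, 13.5 kcal/mol at B3LYP-D3(BJ)/6-31G(d), 24.6 kcal/mol at M06-2X/def2-TZVP, 13.6 kcal/mol at PBE0-D3(BJ)/def2-SVP and 24.1 kcal/mol at ωB97M-V/def2-TZVP.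

I take the shifts one by one. The first keeps the functional and changes the basis set: going from B3LYP-D3(BJ)/def2-SVP to B3LYP-D3(BJ)/6-31G(d)//B3LYP-D3(BJ)/def2-SVP, in electronic energy in the gas phase, moves the barrier, counted from the separated molecules, by 0.1 kcal/mol, which counts as about the same. The second keeps the basis set and changes the functional: going from B3LYP-D3(BJ)/def2-SVP to PBE0-D3(BJ)/def2-SVP//B3LYP-D3(BJ)/def2-SVP, in electronic energy in the gas phase, moves the barrier, counted from the separated molecules, by 0.1 kcal/mol, which counts as about the same. The third changes both: going from B3LYP-D3(BJ)/def2-SVP to M06-2X/def2-TZVP//B3LYP-D3(BJ)/def2-SVP, in electronic energy in the gas phase, raises the barrier, counted from the separated molecules, by 11.2 kcal/mol.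

Where does the step lead? I find a reaction energy in electronic energy between the minima at the two ends of the path at B3LYP-D3(BJ)/def2-SVP in the gas phase that comes to -55.0 kcal/mol. I also get a reaction energy in electronic energy between the minima at the two ends of the path at ωB97M-V/def2-TZVP//B3LYP-D3(BJ)/def2-SVP in the gas phase that comes to -47.0 kcal/mol. I note a reaction energy in electronic energy between the separate, relaxed molecules of the two sides at ωB97M-V/def2-TZVP//B3LYP-D3(BJ)/def2-SVP in the gas phase that comes to -51.2 kcal/mol. The blind forecast of -36.0 kcal/mol for the reaction energy in electronic energy between the separate, relaxed molecules of the two sides at ωB97M-V/def2-TZVP//B3LYP-D3(BJ)/def2-SVP in the gas phase was 15.2 kcal/mol too high.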